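`F/[CH:1]=[CH:8]/[CH:2]=[CH2:5].N#Cc1cccc([CH:9]=[O:6])c1`

The two reactions differ in one group, the substituent on the aldehyde carbon C9. In one member C9 carries a benzene ring with a cyano group meta to it, and this is the 3-cyanophenyl member. In the other it carries an oxazole ring joined through the carbon between the ring oxygen and the ring nitrogen, and this is the oxazol-2-yl member. The diene `[CH2:5]=[CH:2]/[CH:8]=[CH:1]/F` is common to both, with its fluorine on C1.

The 3-cyanophenyl member is drawn as `F/[CH:1]=[CH:8]/[CH:2]=[CH2:5].N#Cc1cccc([CH:9]=[O:6])c1>>N#Cc1cccc([C@H:9]2[CH2:5][CH:2]=[CH:8][C@@H:1](F)[O:6]2)c1`, and the oxazol-2-yl member as `F/[CH:1]=[CH:8]/[CH:2]=[CH2:5].c1coc([CH:9]=[O:6])n1>>F[C@H:1]1[CH:8]=[CH:2][CH2:5][C@@H:9](c2ncco2)[O:6]1`.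

Two bonds form, C5-C9 and C1-O6, and a ring of six atoms closes through C9, C5, C2, C8, C1 and O6. In the drawn product C2-C8 rises to a double bond, and C5-C2, C8-C1 and C9-O6 each drop to a single bond. The varied group sits directly on a reacting atom: C9 gains the new bond to C5, and its neighbour O6 gains the new bond to C1.

What does exchanging the group at C9 do to the barrier? Does it reach the bond formed at C9 itself, and does it reach the carbon-oxygen bond at the other end of the new ring? Where does each reaction end?

Throughout this discussion, energies are given in electronic energy at ωB97M-V/def2-TZVP//B3LYP-D3(BJ)/def2-SVP in the gas phase and a barrier is counted from the separated molecules, unless something else is named. For the barrier itself, from the 3-cyanophenyl member to the oxazol-2-yl member the barrier in electronic energy above the separated molecules at ωB97M-V/def2-TZVP//B3LYP-D3(BJ)/def2-SVP in the gas phase goes down by 1.2 kcal/mol, from 20.6 kcal/mol to 19.4 kcal/mol.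

Now the two saddle points, each of them endo, with the reacting atoms in a ring of six atoms. For the description of these structures, bond orders are Wiberg bond orders in the IAO basis and charges are IAO charges, at B3LYP-D3(BJ)/def2-SVP. The substituent stands on C9, and the bond to ask about next is C5-C9. How long is it in each member, and what charge sits on its two carbons? Then C1-O6, with the charges on C1 and O6: how do these compare between the members? In the optimised structures, the two members are about the same in the C5-C9 distance, the C1-O6 distance, the charge on C5, the charge on C1, the charge on C9 and the charge on O6, all at the transition state.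

Where does each saddle point stand on the way from reactants to product? Here the calculation places them apart: the transition state of the 3-cyanophenyl member is central, and the transition state of the oxazol-2-yl member is early.

The path ends at the ring products, and the calculation compares these as well: the reaction energy in electronic energy between the separate, relaxed molecules of the two sides at ωB97M-V/def2-TZVP//B3LYP-D3(BJ)/def2-SVP in the gas phase for the 3-cyanophenyl member, -30.1 kcal/mol, is higher than that for the oxazol-2-yl member, -36.2 kcal/mol.

Does the comparison of the barriers carry over to the method that supplied the geometries? The barrier in electronic energy above the separated molecules at B3LYP-D3(BJ)/def2-SVP in the gas phase for the 3-cyanophenyl member, 15.7 kcal/mol, and that for the oxazol-2-yl member, 15.0 kcal/mol, are about the same.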